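A: Start with the step as drawn, `CC(C)C/[C:3]([CH:4]=[CH2:7])=[CH:8]/[CH:9]=[C:6]=O>>CC(C)C[C:3]1=[CH:4][CH2:7][C:6](=O)[CH:9]=[CH:8]1`. C7 is an unsubstituted methylene end, C6 bears the ketene oxygen, and an isobutyl group sits on C3.

B: Which bonds must change?

A: C6-C7 forms, so a six-membered ring closes. C4-C7, C8-C3 and C6-C9 each drop to a single bond, while C3-C4 and C9-C8 each rise to a double bond. The step drawn here, read from left to right, is a six-electron ring closure of a dienylketene to a cyclohexa-2,4-dienone.

B: What would one expect from the structures alone?

A: The forecaster reasoned that the central ketene carbon is electrophilic, so closure onto C6 should be far easier than in a plain hydrocarbon triene. The forecaster judged that the isobutyl group would neither strongly assist nor strongly hinder the bond formation. The unsubstituted C7 should add no penalty at the forming bond. The forecaster assumed that the open chain must coil up, and that this cost belongs in the barrier.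

B: And the reaction energy?

A: The forecaster argued that a pi bond of a high-energy cumulene would give way to a strong sigma bond and an ordinary ketone carbonyl. The closure should therefore be considerably more downhill than that of a simple hydrocarbon triene.

B: Then let us count. On what footing?

A: Barriers are counted from the reactant at its lowest located minimum; unless something else is named they are given in electronic energy, in the gas phase, at ωB97M-V/def2-TZVP//B3LYP-D3(BJ)/def2-SVP. The climb to the saddle point comes to a 13.9 kcal/mol barrier in electronic energy above the reactant at its lowest located minimum at ωB97M-V/def2-TZVP//B3LYP-D3(BJ)/def2-SVP in the gas phase. The blind forecast of 14.0 kcal/mol for the barrier in electronic energy above the reactant at its lowest located minimum at ωB97M-V/def2-TZVP//B3LYP-D3(BJ)/def2-SVP in the gas phase came out 0.1 kcal/mol too high, which counts as a hit.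

B: Now take the other kinds of energy in turn.

A: Next in line stands a 13.6 kcal/mol barrier in electronic energy with zero-point energy above the reactant at its lowest located minimum at ωB97M-V/def2-TZVP//B3LYP-D3(BJ)/def2-SVP in the gas phase. Enthalpy gives a 12.9 kcal/mol barrier in enthalpy above the reactant at its lowest located minimum at ωB97M-V/def2-TZVP//B3LYP-D3(BJ)/def2-SVP in the gas phase. Free energy gives a 14.7 kcal/mol barrier in free energy (harmonic, 1 atm) above the reactant at its lowest located minimum at ωB97M-V/def2-TZVP//B3LYP-D3(BJ)/def2-SVP in the gas phase. Going from electronic energy to free energy (harmonic, 1 atm) at B3LYP-D3(BJ)/def2-SVP in the gas phase moves the barrier, counted from the reactant at its lowest located minimum, by 0.8 kcal/mol, which counts as about the same. The low-mode treatment gives a 14.6 kcal/mol barrier in free energy (low modes after Grimme, 1 atm) above the reactant at its lowest located minimum at ωB97M-V/def2-TZVP//B3LYP-D3(BJ)/def2-SVP in the gas phase.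

B: What is a standard state, for a free energy?

A: A standard state is the reference concentration assigned to a dissolved species when its free energy is quoted. On the molar scale we find a 14.7 kcal/mol barrier in free energy (harmonic, 1 M) above the reactant at its lowest located minimum at ωB97M-V/def2-TZVP//B3LYP-D3(BJ)/def2-SVP in the gas phase. The low-mode counterpart is a 14.6 kcal/mol barrier in free energy (low modes after Grimme, 1 M) above the reactant at its lowest located minimum at ωB97M-V/def2-TZVP//B3LYP-D3(BJ)/def2-SVP in the gas phase.

B: Where else can the count start?

A: The path has a starting point of its own, and from it the count comes to a 9.4 kcal/mol barrier in electronic energy above the minimum at the reactant end of the path at ωB97M-V/def2-TZVP//B3LYP-D3(BJ)/def2-SVP in the gas phase.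

B: Where does the step lead?

A: The path ends at a -31.8 kcal/mol reaction energy in electronic energy between the minima at the two ends of the path at ωB97M-V/def2-TZVP//B3LYP-D3(BJ)/def2-SVP in the gas phase. The geometry method gives a -31.2 kcal/mol reaction energy in electronic energy between the minima at the two ends of the path at B3LYP-D3(BJ)/def2-SVP in the gas phase. Next comes a -27.3 kcal/mol reaction energy in electronic energy between the separate, relaxed molecules of the two sides at ωB97M-V/def2-TZVP//B3LYP-D3(BJ)/def2-SVP in the gas phase. The blind forecast of -26.0 kcal/mol for the reaction energy in electronic energy between the separate, relaxed molecules of the two sides at ωB97M-V/def2-TZVP//B3LYP-D3(BJ)/def2-SVP in the gas phase came out 1.3 kcal/mol too high, which counts as a hit.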